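`CC(C)(C)[C@@H]1C[C:6](=[O:2])C[C@H](C(C)(C)C)N1.[IrH+:3]<-1<-2<-3<-4<-5([O:7]CC[NH:1]1C)<-[cH]1[cH-]2[cH]3[cH]4[cH]51`

We start with what both sides keep: the piperidine ring with its tert-butyl groups on the carbons beside the ring nitrogen, and, on the metal, the carbon ring and the chain that runs from O7 to N1. Here is the step: `CC(C)(C)[C@@H]1C[C:6](=[O:2])C[C@H](C(C)(C)C)N1.[IrH+:3]<-1<-2<-3<-4<-5([O:7]CC[NH:1]1C)<-[cH]1[cH-]2[cH]3[cH]4[cH]51>>CC(C)(C)[C@@H]1C[C@H:6]([OH:2])C[C@H](C(C)(C)C)N1.[Ir+:3]<-1<-2<-3<-45([O:7]CC[N:1]5C)<-[cH]5[cH-]1[cH]2[cH]4[cH]53`. The step is the reduction of a carbonyl group by an iridium hydride and the amine bound beside it. In the starting complex Ir3 carries cyclopentadienyl and an amino alkoxide. Behind both energies and geometries stands the neural network potential OrbMol v2. Ir3 also holds H3, N1 holds H1 and a methyl group, and O2 sits on C6 as the ketone oxygen of the piperidine. The whole is neutral, as the charges drawn on the metal and on its ring cancel. At the start and at the end the two drawn molecules make up a single complex. In the drawing C6-H3 and O2-H1 form while Ir3-H3 and N1-H1 break.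

The drawing leaves questions for us. Do H3 and H1 travel together, or does one run ahead? Does H3 pass from Ir3 to C6 along a line, and H1 from N1 to O2? How far has the carbonyl gone at the saddle? What do the bonds from Ir3 to N1 and O7 do as H1 leaves? And what does the whole step cost?

We take the departing pair first. Ir3-H3 is 1.57 Å in the reactant form and 1.81 Å at the transition state. In the reactant form N1-H1 is 1.02 Å, at the saddle point 1.23 Å. Then the arriving side. C6-H3 moves from 1.26 Å in the transition state to 1.10 Å in the product form. O2-H1 is 0.97 Å in the product form. The saddle-point length of O2-H1 is left out, as the method fixes it less well. At the transition state the hydride lies nearer to carbon than to the metal but still bridges both, and the proton is on the move. Now the angles at the two moving hydrogens. At the transition state the angle Ir3-H3-C6 comes to 155°. The angle N1-H1-O2 measures 169° in the transition structure. Next the carbonyl and the other bonds of the metal. At the saddle point O2-C6 stands at 1.32 Å; it is 1.22 Å in the reactant form and 1.42 Å in the product form. Ir3-N1 goes from 2.14 Å through 2.08 Å at the saddle point to 1.92 Å. In the reactant form Ir3-O7 is 2.06 Å, at the transition state 2.01 Å, in the product form 1.97 Å.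

We turn to the energies. OrbMol v2 aims to copy ωB97M-V/def2-TZVPD, and a small network taught at this level on similar steps corrected the electronic energies. Electronic energies contain no zero-point energy, and a hydrogen moves in this step. The scale is gas-phase electronic energy, from the starting minimum. This step carries a barrier of 21.4 kcal/mol. Only one starting arrangement and conformer of the partners was followed. The second minimum sits 4.3 kcal/mol above the first.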